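`C/[CH:6]=[N+:8](/C)[O-:1].CCC[C:9](C)=[CH2:2]`

Study note, so I can find my way back into this one. Start with what sits where. C6 carries a methyl and a hydrogen and is double-bonded to N8. N8 carries a methyl and O1, with the formal plus on N8 and the formal minus on O1. On the alkene, C2 is a bare methylene end, while C9 carries a methyl and a propyl group. The step as drawn is `C/[CH:6]=[N+:8](/C)[O-:1].CCC[C:9](C)=[CH2:2]>>CCC[C@:9]1(C)[C@H:6](C)[N:8](C)[O:1][CH2:2]1`.

As drawn, from left to right, this step is a 1,3-dipolar cycloaddition of a nitrone to an alkene.

Reading across the arrow: C6-C9 forms and O1-C2 forms, and the two new bonds close a five-membered ring through C6, N8, O1, C2 and C9. C6-N8 drops to a single bond, and so does C9-C2. C9 ends up bonded to four carbons.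

What would one say from the drawing alone? The forecaster reasoned that both partners lacked activation. A fairly large frontier-orbital gap should result, and that gap should push the barrier up. It reasoned that the methyl and propyl on C9 would make the new C6-C9 bond costly to reach. For the whole step, the forecaster argued that trading two pi bonds for two sigma bonds should pay well. The nitrone's lost conjugation and charge stabilisation should take some of that back. The forecaster thought substitution at C9 would leave the new C6-C9 bond weaker than an ordinary carbon-carbon single bond. On balance the step should still release energy.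

Now the numbers. Here the level is ωB97M-V/def2-TZVP//B3LYP-D3(BJ)/def2-SVP in the gas phase, energies are told in electronic energy and a barrier is measured from the separated molecules, save where something else is named. The climb to the saddle point comes out as a barrier of 22.2 kcal/mol above the separated molecules, in electronic energy at ωB97M-V/def2-TZVP//B3LYP-D3(BJ)/def2-SVP in the gas phase. The blind forecast of 17.0 kcal/mol for the barrier in electronic energy above the separated molecules at ωB97M-V/def2-TZVP//B3LYP-D3(BJ)/def2-SVP in the gas phase turned out 5.2 kcal/mol too low.

Next, the level of theory. Keeping the structures of the saddle point and of the minima on both sides as B3LYP-D3(BJ)/def2-SVP gave them, the barrier in electronic energy above the separated molecules in the gas phase is 16.2 kcal/mol at B3LYP-D3(BJ)/def2-SVP, 16.1 kcal/mol at B3LYP-D3(BJ)/6-31G(d), 17.7 kcal/mol at M06-2X/6-31G(d), 20.2 kcal/mol at PBE0-D3(BJ)/def2-TZVP and 22.2 kcal/mol at ωB97M-V/def2-TZVP. Shift by shift, with B3LYP-D3(BJ)/def2-SVP as the reference, B3LYP-D3(BJ)/6-31G(d)//B3LYP-D3(BJ)/def2-SVP moves the barrier, counted from the separated molecules, by no more than 0.1 kcal/mol, in electronic energy in the gas phase: the two values count as about the same. Then, with B3LYP-D3(BJ)/def2-SVP as the reference, M06-2X/6-31G(d)//B3LYP-D3(BJ)/def2-SVP gives a barrier, counted from the separated molecules, that is 1.5 kcal/mol higher, in electronic energy in the gas phase. And with B3LYP-D3(BJ)/def2-SVP as the reference, PBE0-D3(BJ)/def2-TZVP//B3LYP-D3(BJ)/def2-SVP gives a barrier, counted from the separated molecules, that is 4.0 kcal/mol higher, in electronic energy in the gas phase.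

Where does the step lead? The path closes on a reaction energy of -16.4 kcal/mol between the minima at the two ends of the path, in electronic energy at B3LYP-D3(BJ)/def2-SVP in the gas phase. The calculation also has a reaction energy of -21.7 kcal/mol between the minima at the two ends of the path, in electronic energy at ωB97M-V/def2-TZVP//B3LYP-D3(BJ)/def2-SVP in the gas phase. The step comes to a reaction energy of -27.7 kcal/mol between the separate, relaxed molecules of the two sides, in electronic energy at ωB97M-V/def2-TZVP//B3LYP-D3(BJ)/def2-SVP in the gas phase. As for the energy of the whole step, the blind forecast of -20.0 kcal/mol for the reaction energy in electronic energy between the separate, relaxed molecules of the two sides at ωB97M-V/def2-TZVP//B3LYP-D3(BJ)/def2-SVP in the gas phase turned out 7.7 kcal/mol too high.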